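The forecaster could see the structures of the two molecules and of the product. It was told which bonds change, at which level and in which medium the work would be done, and what was wanted. It could see no number of the calculation: no energy, no distance, no orbital. The drawing before it was this: `c1ccc([C:4]#[N+:1][S-:3])cc1.CS[C:5]#[C:2]C>>CS[c:5]1[c:4](-c2ccccc2)[n:1][s:3][c:2]1C`.

As drawn, from left to right, this step is a 1,3-dipolar cycloaddition of a nitrile sulfide to an alkyne.

What does the drawing itself settle? Partner A is `[S-:3][N+:1]#[C:4]c1ccccc1`, which bears N1, S3 and C4, and partner B is `C[C:2]#[C:5]SC`, which bears C2 and C5. In partner A, C4 bears the phenyl ring and is triple-bonded to N1. N1 is bonded to S3, and these two atoms carry the positive and the negative formal charge. In partner B, C5 bears the methylthio group, C2 bears a methyl group, and the two carbons share a triple bond. Two bonds form, C4-C5 and S3-C2. The product as drawn has a five-membered ring with a nitrogen and a sulfur atom side by side.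

Which lengths should the new bonds have at the saddle point? The forecaster expected them to differ. It reasoned that sulfur was large and soft and that its bond to C2 would be long even in the product. S3-C2 should then stand as the longer of the two at the saddle point. The forecaster mistakenly thought that the methylthio group would make C5 the electron-rich end of the alkyne, though as a π donor it enriches the far carbon, C2. C4 should be the electrophilic carbon of partner A, and the supposedly electron-rich C5 should be drawn toward it.

How high should the climb be? The forecaster judged that the thioether group would enrich the alkyne without a strong electronic mismatch. It assumed that the frontier orbitals of partner A would lie high. Then the forecaster inferred a figure for the barrier above the weakly bound complex.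

Where should the saddle point lie along the path? The forecaster reasoned that no bond would break and that the step would run strongly downhill. It expected the energy gained in the product to pull the transition state toward the reactant side. It reasoned that the forming bonds would still be long at the saddle point. The forecaster concluded that the transition state would be early.

Now the calculation, and the geometry of its saddle point, which has a single imaginary frequency of 343i cm-1. The structure has a C4-C5 distance of 2.36 Å at the transition state. The forecast of 2.25 Å for C4-C5 is 0.11 Å shorter than the calculated value and counts as a hit. The other new bond shows an S3-C2 distance of 2.67 Å. The forecast of 2.60 Å for S3-C2 is 0.07 Å shorter than the calculated value and counts as a hit. The product minimum has a C4-C5 distance of 1.45 Å at the product end of the path and an S3-C2 distance of 1.73 Å. As for the motion that carries the atoms across the saddle point, of the stretching of the two forming bonds in the imaginary mode, C4-C5 makes up 72%.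

The next question needs a measure of bonding: bond orders are Wiberg bond orders in the IAO basis and charges are IAO charges, at B3LYP-D3(BJ)/def2-SVP. On that measure the saddle point has a bond order of 0.21 for C4-C5 at the transition state and a bond order of 0.24 for S3-C2. Set against the whole path, C4-C5 stands at 18% of its change in bond order, and S3-C2 stands at 20% of its change in bond order. At the transition state, S3-C2 and C4-C5 are about equally far along. Along the path the bonds change in one stage. The two forming bonds have made 19% of their change in bond order on average at the transition state. The blind forecast that the transition state would be early holds: the saddle point is early.

How much charge has crossed between the partners at that point? Partner A has given up 0.07 e of charge at the transition state, and partner B has taken up 0.07 e of charge at the transition state.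

That leaves the energies. Unless something else is named, barriers are counted from the complex of the two partners and given in electronic energy, in the gas phase, at ωB97M-V/def2-TZVP//B3LYP-D3(BJ)/def2-SVP. The two ends of the path are separated by a reaction energy of -77.4 kcal/mol at ωB97M-V/def2-TZVP//B3LYP-D3(BJ)/def2-SVP in the gas phase, in electronic energy, between the minima at the two ends of the path. What the partners pay to reach the saddle point comes next: the electronic distortion energy of partner A at B3LYP-D3(BJ)/def2-SVP in the gas phase, 13.1 kcal/mol, is larger than that of partner B, 11.7 kcal/mol. Opposite this cost stands an electronic interaction energy of -16.9 kcal/mol between the two distorted partners at the transition state at B3LYP-D3(BJ)/def2-SVP in the gas phase. For the climb itself, with the saddle point and the minima on both sides kept as optimised at B3LYP-D3(BJ)/def2-SVP, the barrier in electronic energy above the complex of the two partners in the gas phase comes to 16.2 kcal/mol at B3LYP-D3(BJ)/def2-SVP, 16.1 kcal/mol at B3LYP-D3(BJ)/6-31G(d), 19.2 kcal/mol at M06-2X/6-311+G(d,p), 20.7 kcal/mol at ωB97X-D/def2-TZVP and 18.1 kcal/mol at ωB97M-V/def2-TZVP. The blind forecast of 14.0 kcal/mol for the barrier in electronic energy above the complex of the two partners at ωB97M-V/def2-TZVP//B3LYP-D3(BJ)/def2-SVP in the gas phase lies 4.1 kcal/mol under the calculated value.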